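`O=[N+]([O-])c1ccc([C:7]#[C:4][CH2:5][O:9][CH:6]=[CH2:2])cc1`

Two groups sit on the reacting atoms as drawn: a benzene ring with a nitro group para to the alkyne stands on C7, and an unsubstituted vinyl group stands on O9. The reaction as drawn is `O=[N+]([O-])c1ccc([C:7]#[C:4][CH2:5][O:9][CH:6]=[CH2:2])cc1>>O=[N+]([O-])c1ccc([C:7]([CH2:2][CH:6]=[O:9])=[C:4]=[CH2:5])cc1`. The step drawn here, read from left to right, is a propargyl Claisen-type [3,3]-sigmatropic rearrangement to an allene.

The reactant `[CH2:2]=[CH:6][O:9][CH2:5][C:4]#[C:7]c1ccc([N+](=O)[O-])cc1` is an aryl alkyne and a vinyl ether in one molecule. C7 is the alkyne carbon that carries the benzene ring. C4 is the other alkyne carbon, and it carries the methylene carbon C5. C5 bears two hydrogens and is bonded to O9, the ether oxygen. O9 links C5 to C6, which bears one hydrogen and a double bond to C2, a methylene end with two hydrogens. The reacting atoms thus run as an open chain of six, from C2 through C6, O9, C5 and C4 to C7. The nitro group and the benzene ring keep every bond as drawn.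

One bond forms: C2-C7, between the methylene end of the vinyl group and the alkyne carbon that carries the aryl group. One bond breaks: O9-C5, the link from the ether oxygen to the propargylic methylene. C6-O9 rises to a double bond, and C2-C6 drops to a single bond. C5-C4 rises to a double bond, and C4-C7 goes from triple to double. At the saddle point the reacting atoms form a ring of six atoms. The product `[CH2:5]=[C:4]=[C:7]([CH2:2][CH:6]=[O:9])c1ccc([N+](=O)[O-])cc1` has an aldehyde at C6 and an allene running through C7, C4 and C5, with C5 as its methylene end. C7 now bears the aryl group and C2, whose methylene links it to the aldehyde carbon.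

Gas phase, electronic energies, barriers from the reactant at its lowest located minimum; the geometries come from B3LYP-D3(BJ)/def2-SVP. This step's barrier reads 35.7 kcal/mol at M06-2X/def2-TZVP and 34.0 kcal/mol at ωB97M-V/def2-TZVP, a move by -1.7 kcal/mol. Eight of ten of the 112 steps of its class computed alike show a move between -1.8 kcal/mol and -0.9 kcal/mol, with a median of -1.2 kcal/mol: this step lies inside that span. A next step of this class computed alike: its barrier at M06-2X/def2-TZVP plus the class's median, give or take 0.6 kcal/mol, is what to expect at ωB97M-V/def2-TZVP: it held in eight of ten or more of these steps. Tried on this step: 34.5 kcal/mol expected, 34.0 kcal/mol found at ωB97M-V/def2-TZVP: off by 0.5 kcal/mol, inside the allowance.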